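`CO[c:9]1o[cH:8][cH:3][cH:7]1.CC(=O)OC[CH:6]=[O:2]>>CO[C@@:9]12O[C@@H:8]([CH:3]=[CH:7]1)[C@@H:6](COC(C)=O)[O:2]2`

`CS[c:9]1o[cH:8][cH:3][cH:7]1.CC(=O)OC[CH:6]=[O:2]>>CS[C@:9]12O[C@H:8]([CH:3]=[CH:7]1)[C@H:6](COC(C)=O)[O:2]2`

Taken from left to right as drawn, each of the two reactions is a hetero-Diels-Alder reaction of a diene with a heterodienophile.

Both reactions share one partner on the left-hand side: an aldehyde in which C6 is double-bonded to O2 and carries an acetoxymethyl group. The other partner in both is a furan ring whose carbons run C9, C7, C3, C8, with the ring oxygen linking C8 and C9. The right-hand side of each reaction is a single bridged bicyclic molecule. That molecule has two bonds that the left-hand side lacks: C8-C6 forms between the furan carbon C8 and the aldehyde carbon, and C9-O2 forms between the furan carbon C9 and the aldehyde oxygen. C6-O2 drops to a single bond. In the furan ring, C8-C3 and C7-C9 each drop to a single bond, and C3-C7 rises to a double bond. The one group that is changed is the substituent on C9: a methoxy group in the methoxy member, bonded through its oxygen, and a methylthio group in the methylthio member, bonded through its sulfur. On the left-hand side it sits on C9, an atom whose bonds change. On the right-hand side it sits on C9 as well, and that atom then carries O2, the ring oxygen, C7 and the group.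

Right-hand side less left-hand side, taken between the separate, relaxed molecules of the two sides: that is either member's reaction energy; a difference of 1.0 kcal/mol or less is too close to call; above that, the lower reaction energy is the more negative or less positive one; structures are not part of the comparison: reactants and products are those optimised at B3LYP-D3(BJ)/def2-SVP for both levels; only the level changes; the reaction energies stay electronic and in the gas phase.

Taken at B3LYP-D3(BJ)/def2-SVP, the reaction energy is -4.7 kcal/mol in the methoxy member's case and 2.0 kcal/mol in the methylthio member's; the difference comes to 6.7 kcal/mol, and the lower value belongs to the methoxy member.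

The reaction energies at ωB97M-V/def2-TZVP are -8.5 kcal/mol (the methoxy member) and -1.7 kcal/mol (the methylthio member); the two differ by 6.8 kcal/mol, with the methoxy member the lower.

The difference, the methylthio member's reaction energy less the methoxy member's, is what a formal exchange would cost or give: the methylthio member's reaction forwards together with the methoxy member's backwards.

From B3LYP-D3(BJ)/def2-SVP to ωB97M-V/def2-TZVP, -3.8 kcal/mol is the shift of the methoxy member's reaction energy and -3.7 kcal/mol that of the methylthio member's; the difference between the two changes by 0.1 kcal/mol, from +6.7 kcal/mol to +6.8 kcal/mol.

From 1,358 reactions of this class 1,499 pairs were formed and counted: by size, reaction energies shift by 1.3 kcal/mol in the median and differences change by 0.5 kcal/mol; eight in ten differences change by no more than 1.3 kcal/mol; a lower member can be named at B3LYP-D3(BJ)/def2-SVP in 1,075 pairs: at ωB97M-V/def2-TZVP the same member is lower in 960, the other in 2, and the call is too close in 113; the pairs counted for the class include this pair.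

For one more pair from the class, the difference at B3LYP-D3(BJ)/def2-SVP is kept as the estimate at ωB97M-V/def2-TZVP, with 1.3 kcal/mol either way covering eight cases out of ten; in 960 of the 1,075 ranked pairs the lower member stays the same; for a single reaction energy the median shift is 1.3 kcal/mol: at least twice a difference's 0.5 kcal/mol; the accuracy of either level is not what these counts test.

This pair's own difference changes by 0.1 kcal/mol between the two settings, within the rule's 1.3 kcal/mol; at B3LYP-D3(BJ)/def2-SVP as at ωB97M-V/def2-TZVP, the lower reaction energy belongs to the methoxy member.

How often such an estimate holds was counted on some computed cases of the class; for further cases it may hold less often.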